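`C[Si](C)(C)O[C@@H:8]1[CH:5]=[CH:1][C:3]1=O>>C[Si](C)(C)O/[CH:8]=[CH:5]\[CH:1]=[C:3]=O`

`CC(C)[C@@H:8]1[CH:5]=[CH:1][C:3]1=O>>CC(C)/[CH:8]=[CH:5]\[CH:1]=[C:3]=O`

Each of the two reactions drawn here, read from left to right, is an electrocyclic ring opening of a cyclobutenone to a vinylketene.

Both the trimethylsiloxy member and the isopropyl member start from the same core: a four-membered carbon ring that holds a ketone and one ring double bond. Going round the ring, C3 is the carbonyl carbon, C1 and C5 are the two alkene carbons, each with one hydrogen, and C8 is the saturated carbon that closes the ring back to C3. The bond changes are the same in both reactions. C3-C8 breaks, which opens the ring, and no new bond joins two separate atoms. In the same step, C5-C8 rises to a double bond, C1-C5 drops to a single bond and C3-C1 rises to a double bond. The carbonyl oxygen stays on C3. The one group that differs sits on C8, at one end of the bond that breaks, and C8 also carries a hydrogen. In the trimethylsiloxy member, an oxygen is attached to C8, and the silicon on that oxygen carries three methyl groups. In the isopropyl member, a carbon is attached to C8, and it carries two methyl groups and a hydrogen. Each product is an open chain: the group on C8, the C5-C8 double bond, then C1 double-bonded to C3, which is double-bonded to oxygen.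

A barrier means, for both members, the height above the reactant at its lowest located minimum; both media are asked on one set of geometries, optimised in the gas phase; which barrier is the lower is said only for gaps over 1.0 kcal/mol; all barriers here are electronic energies from one level, B3LYP-D3(BJ)/def2-SVP.

For the trimethylsiloxy member the barrier in the gas phase is 34.1 kcal/mol, for the isopropyl member it is 28.8 kcal/mol; the isopropyl member's is the lower by 5.3 kcal/mol.

In a conductor-like polarizable continuum model of toluene one finds a barrier of 34.5 kcal/mol for the trimethylsiloxy member and of 29.7 kcal/mol for the isopropyl member, a gap of 4.8 kcal/mol with the isopropyl member as the lower.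

The trimethylsiloxy member's barrier moves by +0.4 kcal/mol from the gas phase to the conductor-like model of toluene, the isopropyl member's by +0.9 kcal/mol: the gap (the isopropyl member's barrier less the trimethylsiloxy member's) goes from -5.3 kcal/mol to -4.8 kcal/mol and so moves by 0.5 kcal/mol.

With 350 pairs of 307 reactions of this class counted, by size, the median move is 0.8 kcal/mol for a barrier and 0.2 kcal/mol for a gap, and eight gaps of ten move by 0.4 kcal/mol or less; the order that is called in the gas phase, in 237 pairs, stands in the conductor-like model of toluene in 224, is turned round in none and is too close to call in 13; the count holds this pair too.

If a further pair of this class is in question, take the gap in the gas phase as the estimate of the gap in the conductor-like model of toluene, usually to within 0.4 kcal/mol; against a gap's 0.2 kcal/mol, a barrier's own median move is 0.8 kcal/mol: twice as much or more; what is counted is how the change of medium carries through a pair, not the error of the continuum model.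

The gap of this pair moves by 0.5 kcal/mol, which lies beyond the 0.4 kcal/mol of eight in ten; the order of the two holds, with the isopropyl member the lower in the gas phase as in the conductor-like model of toluene.

How often such an estimate holds was counted on some computed cases of the class; for further cases it may hold less often.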